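Take a look at the step on the board, and keep it in front of you: `c1ccc([C:2](=[O:3])[N-:8][N+:7]#[C:5]c2ccco2)cc1>>c1ccc(-[c:2]2[o:3][c:5](-c3ccco3)[n:7][n:8]2)cc1`. The step drawn here, read from left to right, is a ring closure of an N-acyl nitrile imine to a 1,3,4-oxadiazole.

What sits at the reacting atoms? Start at C2: it carries a phenyl ring, it is double-bonded to O3, and its third neighbour is N8. So C2 and O3 are the carbonyl of a benzoyl group. N8 bears the formal negative charge and is bonded to N7, which bears the formal positive charge. And what is on N7? A triple bond to C5. C5 in turn carries a furan ring, joined through the ring carbon next to the furan oxygen. Read along the chain and you pass O3, C2, N8, N7 and C5, in that order, with the phenyl ring on C2 and the furan ring on C5 as its two substituents.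

Which atoms have to meet? The two ends of that chain, O3 and C5. The bond C5-O3 forms, and you will find no bond that breaks. What happens to the bonds in between? C2-O3 drops to a single bond, and N8-C2 gains double-bond character. C5-N7, drawn triple in the reactant, is drawn as a ring bond in the product. What is new in the product? A five-membered ring of O3, C2, N8, N7 and C5, closed by the oxygen on C5, with the phenyl ring still on C2, the furan ring still on C5, and no formal charges left.

The geometries come from B3LYP-D3(BJ)/def2-SVP; the barriers, electronic energies in the gas phase, count from the reactant at its lowest located minimum. This step's barrier is 6.9 kcal/mol at B3LYP/def2-SVP and 5.9 kcal/mol at B3LYP-D3(BJ)/def2-SVP: it moves by -1.0 kcal/mol. Among the 44 steps of its class computed alike the median move is -1.2 kcal/mol; between -1.3 kcal/mol and -0.9 kcal/mol lie eight of ten: this step lies inside that span. Add the class's median to a barrier at B3LYP/def2-SVP: in eight of ten or more of these steps the sum lay within 0.3 kcal/mol of the barrier at B3LYP-D3(BJ)/def2-SVP; on a next step of the class allow for as much. Held against this step: the sum, 5.7 kcal/mol, lies 0.2 kcal/mol from the barrier at B3LYP-D3(BJ)/def2-SVP, 5.9 kcal/mol: inside the allowance.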